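In `C[C:8](N)(/[N:7]=[N:1]/N)[CH:2](C)[CH3:4]>>C/[C:8](N)=[N:7]/[NH:1]N.C[CH:2]=[CH2:4]`, you have one bond to make and two to break: N1-H4 forms, while C4-H4 and C8-C2 break. Where do you find these atoms in the reactant? C8 bears a methyl group, an amino group, N7 and C2. C2 bears a further methyl group and C4, the carbon that gives up H4, and N1 at the other end of the chain carries an amino group. What else has to change? C2-C4 rises to a double bond, C8-N7 rises to a double bond, and N7-N1 drops to a single bond. One molecule goes in and two come out. Count the atoms involved: H4, C4, C2, C8, N7 and N1. At the saddle point these reacting atoms form a ring of six atoms.

The saddle point and the minima on both sides of it were optimised at B3LYP-D3(BJ)/def2-SVP, and every other level you meet today is a single point on those geometries. Two questions stand open. How high is the saddle point at each level? And how far does the number differ from level to level?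

Let us fix the convention now: the level is B3LYP-D3(BJ)/def2-SVP in the gas phase and the energies are given in electronic energy, unless something else is named; a barrier is counted from the minimum at the reactant end of the path. Where do you start? With the geometry's own level, which gives a barrier of 52.0 kcal/mol in electronic energy above the minimum at the reactant end of the path at B3LYP-D3(BJ)/def2-SVP in the gas phase. What comes with the next level? On those geometries you find a barrier of 60.0 kcal/mol in electronic energy above the minimum at the reactant end of the path at M06-2X/def2-TZVP//B3LYP-D3(BJ)/def2-SVP in the gas phase. And the third? There you read a barrier of 62.5 kcal/mol in electronic energy above the minimum at the reactant end of the path at ωB97M-V/def2-TZVP//B3LYP-D3(BJ)/def2-SVP in the gas phase.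

Now turn to the two ends of the path. What separates them? The geometry's own level gives a reaction energy in electronic energy between the minima at the two ends of the path at B3LYP-D3(BJ)/def2-SVP in the gas phase that comes to 26.9 kcal/mol. On those geometries, the next level brings a reaction energy in electronic energy between the minima at the two ends of the path at M06-2X/def2-TZVP//B3LYP-D3(BJ)/def2-SVP in the gas phase that comes to 26.6 kcal/mol. The third gives a reaction energy in electronic energy between the minima at the two ends of the path at ωB97M-V/def2-TZVP//B3LYP-D3(BJ)/def2-SVP in the gas phase that comes to 27.6 kcal/mol.

Back to the saddle point, with each single point set against the geometry's own level, in the same order. How large is each shift? For the second level, in electronic energy in the gas phase, the change from B3LYP-D3(BJ)/def2-SVP to M06-2X/def2-TZVP//B3LYP-D3(BJ)/def2-SVP raises the barrier, counted from the minimum at the reactant end of the path, by 8.1 kcal/mol. For the third, in electronic energy in the gas phase, the change from B3LYP-D3(BJ)/def2-SVP to ωB97M-V/def2-TZVP//B3LYP-D3(BJ)/def2-SVP raises the barrier, counted from the minimum at the reactant end of the path, by 10.5 kcal/mol.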